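Start from the drawing. In `O=[C:1]=[C:8](F)F` the carbonyl carbon C1 is double-bonded to the oxygen and to C8, and C8 carries the two fluorines. In `CCC[C:6]#[C:9]C` the triple bond joins C6, which carries the propyl group, to C9, which carries the methyl group. Neither alkyne carbon has a hydrogen on it. The ketene offers two different carbons and the alkyne two different ends, so there are two ways to pair them up.

One pairing is `O=[C:1]=[C:8](F)F.CCC[C:6]#[C:9]C>>CCC[C:6]1=[C:9](C)[C:1](=O)[C:8]1(F)F`. Here C8-C6 forms and C1-C9 forms, and the methyl-bearing carbon ends up on the carbonyl carbon: this is the lighter-group carbon to carbonyl carbon path. Walking round the ring of `CCC[C:6]1=[C:9](C)[C:1](=O)[C:8]1(F)F` gives C6, C9, C1, C8 and then C6 again. The other pairing is `O=[C:1]=[C:8](F)F.CCC[C:6]#[C:9]C>>CCC[C:6]1=[C:9](C)[C:8](F)(F)[C:1]1=O`. Here C8-C9 forms and C1-C6 forms, and the propyl-bearing carbon ends up on the carbonyl carbon: this is the heavier-group carbon to carbonyl carbon path. The walk round `CCC[C:6]1=[C:9](C)[C:8](F)(F)[C:1]1=O` gives C6, C9, C8, C1 and then C6 again.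

Each product as drawn holds a four-membered ring with a ketone in it. On both paths C8-C1 drops to a single bond, and C6 and C9 stay bonded to each other, drawn double in each product. The fluorines stay on C8, the oxygen stays on C1, and the propyl and methyl groups stay on their carbons. So the fork comes down to which alkyne end meets which ketene carbon.

Questions to keep open. At each transition state, how far has each new bond come, and are the two new bonds at the same stage? How high is each barrier above the separated molecules? Which pairing has the lower barrier, and by how much? Do the charges on the alkyne carbons tell the two transition states apart? And do the two products differ in reaction energy?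

The bond orders are of Wiberg's kind, in the IAO basis and the charges are IAO charges, at B3LYP-D3(BJ)/def2-SVP. Take the lighter-group carbon to carbonyl carbon path. How far have its two new bonds come at the transition state? C8-C6 stands at 7% of its change in bond order at the transition state of the lighter-group carbon to carbonyl carbon path, and C1-C9 stands at 33% of its change in bond order. Now the heavier-group carbon to carbonyl carbon path, with that question put to its own pair of bonds. C8-C9 stands at 8% of its change in bond order at the transition state of the heavier-group carbon to carbonyl carbon path, and C1-C6 stands at 35% of its change in bond order.

Now the heights. Both paths leave from one pair of separated molecules, `O=C=C(F)F` and `CC#CCCC`. Unless something else is named, an energy here is an electronic energy at ωB97M-V/def2-TZVP on geometries from B3LYP-D3(BJ)/def2-SVP in the gas phase and a barrier is counted from the separated molecules. Going from the heavier-group carbon to carbonyl carbon path to the lighter-group carbon to carbonyl carbon path lowers the barrier in electronic energy above the separated molecules at ωB97M-V/def2-TZVP//B3LYP-D3(BJ)/def2-SVP in the gas phase by 1.5 kcal/mol, from 3.4 kcal/mol to 1.9 kcal/mol. In the calculation, the lighter-group carbon to carbonyl carbon path is favoured over the heavier-group carbon to carbonyl carbon path, of the paths computed.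

What sets the two saddle points apart? Begin with their place along the reaction: the transition state is early in both paths. Then the two new bonds, pair by pair. At the transition state of the lighter-group carbon to carbonyl carbon path, C8-C6 is less advanced than C1-C9. On the other pairing, C1-C6 is further along than C8-C9 at the transition state of the heavier-group carbon to carbonyl carbon path.

Next, the charges on the ketene carbons: the two paths are about the same in the charge on C8 and the charge on C1, all at the transition state. The alkyne carbons remain to look at. C9 is the carbon that bonds to C1 on one path, and C6 is that carbon on the other. For the pairing that joins C1 to C9, the calculation has 0.00 e on C9 at the transition state of the lighter-group carbon to carbonyl carbon path beside 0.05 e on C6. For the pairing that joins C1 to C6, the optimised structure carries -0.01 e on C6 at the transition state of the heavier-group carbon to carbonyl carbon path beside 0.05 e on C9.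

What about the two products? Here the reaction energy in electronic energy between the separate, relaxed molecules of the two sides at ωB97M-V/def2-TZVP//B3LYP-D3(BJ)/def2-SVP in the gas phase on the heavier-group carbon to carbonyl carbon path, -75.9 kcal/mol, and that on the lighter-group carbon to carbonyl carbon path, -75.9 kcal/mol, are about the same.

Last I note that the barrier in electronic energy above the separated molecules at B3LYP-D3(BJ)/def2-SVP in the gas phase on the heavier-group carbon to carbonyl carbon path, -0.7 kcal/mol, is higher than that on the lighter-group carbon to carbonyl carbon path, -2.4 kcal/mol.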